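Start with what is drawn. The ring partner is the same in both reactions, `Cl[C:3]1=[CH:6]C[CH:2]=[CH:1]1`, with chlorine on C3 and a methylene carbon joining C2 and C6. The aldehyde is `CCC[CH:7]=[O:4]` in the propyl member and `FC(F)[CH:7]=[O:4]` in the difluoromethyl member. The propyl reaction as drawn is `Cl[C:3]1=[CH:6]C[CH:2]=[CH:1]1.CCC[CH:7]=[O:4]>>CCC[C@H:7]1[C@@H:2]2C[C@@H:6]([C:3](Cl)=[CH:1]2)[O:4]1`. Two bonds form, C2-C7 and C6-O4. C7-O4 drops to a single bond. In the ring, C2-C1 and C3-C6 drop to single bonds and C1-C3 rises to a double bond. The reacting atoms make a ring of six atoms at the transition state, and both members take the endo path. The one change is the group on C7. That group stands directly on a reacting atom. The new bond C2-C7 forms at that same carbon. The chlorine stands one atom away from C6, and it is the same in both members.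

The forecaster reasoned that a carbonyl group would need electron withdrawal to react with this kind of ring. The forecaster expected the two fluorines to pull density from C7 and make the aldehyde a much better acceptor. It reasoned that the propyl group would do the opposite and leave the carbonyl less eager to take up electrons. The forecaster concluded that the difluoromethyl member would have the lower barrier, and it guessed a size for the gap as well.

Energies are given in electronic energy at ωB97M-V/def2-TZVP//B3LYP-D3(BJ)/def2-SVP in the gas phase and a barrier is counted from the separated molecules, unless something else is named. First the order of the two members: the blind forecast that the difluoromethyl member would have the lower barrier holds: the barrier in electronic energy above the separated molecules at ωB97M-V/def2-TZVP//B3LYP-D3(BJ)/def2-SVP in the gas phase for the difluoromethyl member, 14.6 kcal/mol, is lower than that for the propyl member, 22.9 kcal/mol. The blind forecast of 4.0 kcal/mol for the gap by which the difluoromethyl member would lie below the other, both barriers taken in electronic energy above the separated molecules at ωB97M-V/def2-TZVP//B3LYP-D3(BJ)/def2-SVP in the gas phase, came out 4.3 kcal/mol too small. In the calculation, the barrier in electronic energy above the separated molecules at ωB97M-V/def2-TZVP//B3LYP-D3(BJ)/def2-SVP in the gas phase of the propyl member lies 8.3 kcal/mol above that of the difluoromethyl member.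

Now to the transition states themselves. Bond orders are Wiberg bond orders in the IAO basis and charges are IAO charges, at B3LYP-D3(BJ)/def2-SVP. The atom to look at first is C7, the one that carries the group. In the optimised structures, the charge on C7 at the transition state of the propyl member, 0.15 e, is more positive than that at the transition state of the difluoromethyl member, 0.12 e. The next thing to ask is how the two new bonds stand against each other. At the transition state of the difluoromethyl member, C6-O4 is less advanced than C2-C7. For the two new bonds and the other reacting atoms, the two members are about the same in the share of its change in bond order that C2-C7 has made, the share of its change in bond order that C6-O4 has made, the charge on C2, the charge on C6 and the charge on O4, all at the transition state. As for the position along the path, the transition state is central in both members.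

At the end of the step, the reaction energy in electronic energy between the separate, relaxed molecules of the two sides at ωB97M-V/def2-TZVP//B3LYP-D3(BJ)/def2-SVP in the gas phase for the difluoromethyl member, -18.6 kcal/mol, is lower than that for the propyl member, -11.2 kcal/mol. A final look at the barriers, with the method used for the geometries: the barrier in electronic energy above the separated molecules at B3LYP-D3(BJ)/def2-SVP in the gas phase for the propyl member, 19.2 kcal/mol, is higher than that for the difluoromethyl member, 10.3 kcal/mol.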